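How high is the barrier of the step `c1cccc(c1)-[c:10]1[c:13](C#CCCO)[cH:8][c:7]([O:9][CH2:1][CH:11]=[CH2:3])[n:4][n:6]1>>[C:10]1(c2ccccc2)=[C:13]([C@@H:8]([CH2:3][CH:11]=[CH2:1])[C:7](=[O:9])[N:4]=[N:6]1)C#CCCO`, and how long are C3-C8 and C1-O9 at its transition state? The forecaster saw the structures, the bonds that change, the level and the medium, and it saw no number of the calculation.

The reactant holds a six-membered ring with two adjacent nitrogen atoms, and that ring bears a phenyl group, an alkynyl chain ending in an alcohol and an allyl ether oxygen. O9 stands on C7 and joins the allyl unit through C1, and C11 links C1 to the terminal carbon C3. C8 is the ring carbon next to C7 and bears a hydrogen. In the product C3 is bonded to C8, and C1 is the terminal carbon of the allyl unit. C3-C8 forms and C1-O9 breaks. O9-C7, N6-N4, C13-C10 and C11-C1 each rise to a double bond, while C7-N4, C10-N6, C8-C13 and C3-C11 each drop to a single bond. In kind, the step is the Claisen rearrangement of an allyl aryl ether.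

The forecaster reasoned that the ring would give up its aromatic character at the saddle point and that the barrier would pay for it. It reasoned that a ring with two nitrogens should be less aromatic than benzene and should cost somewhat less. The forecaster judged that the product would hold an unfavourable azo unit conjugated with an acyl group and that the strong carbonyl would compensate only in part. The forecaster expected the step to be uphill or close to neutral, so the transition state would receive little thermodynamic help. The forecaster judged that the alkynyl group and the phenyl group should have little direct effect on the barrier. The forecaster reasoned that the electron-poor ring should make O9 a somewhat better leaving partner. It expected C1-O9 to be stretched at the saddle point, because cleavage should run in front of bond formation. It expected C3-C8 to be long there, because attack at C8 would force that carbon to pyramidalise and give up aromatic stabilisation. The forecaster guessed a value for the barrier and one length for each of these two bonds.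

Turning to the energies, barriers start from the minimum at the start of the path, in gas-phase electronic energy, except where stated. Behind both geometries and energies stands a neural network potential, OrbMol v2. For the step as drawn the calculation finds a 17.6 kcal/mol reaction energy, between the minima at either end. For the height of the saddle point it finds a 45.9 kcal/mol barrier. The blind guess of 38.0 kcal/mol for the barrier lies 7.9 kcal/mol under the calculated value. The barrier rests on a single starting conformer.

Next comes the structure of the saddle point. Bond orders are of Wiberg's kind, by GFN2-xTB. Around C8 and O9 the transition state shows a C8-C13 bond order of 1.22 at the saddle and an O9-C7 bond order of 1.46. Among the ring nitrogens the picture holds a C7-N4 bond order of 1.17, a C10-N6 bond order of 1.27 and an N6-N4 bond order of 1.57. At C13 the computation returns a C13-C10 bond order of 1.42. The allyl unit carries a C11-C1 bond order of 1.49 and a C3-C11 bond order of 1.44.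

The forming bond shows a C3-C8 bond order of 0.37. The optimised structures place C3-C8 at 1.55 Å at the path's product end and C3-C8 at 2.12 Å in the transition structure. The forecast of 2.30 Å for C3-C8 is 0.18 Å longer than the calculated value.

On the oxygen side, the saddle point has a C1-O9 bond order of 0.31. The computed geometries hold C1-O9 at 1.44 Å at the path's reactant end and C1-O9 at 2.08 Å in the transition structure. The guess of 2.12 Å for C1-O9 is 0.04 Å longer than the calculated value. The potential imitates ωB97M-V in def2-TZVPD. The energy of the saddle point was lowered by three tenths of a kcal/mol, a shift fitted to DFT on like steps.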